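`c1c(OC)c2[c:2]([c:5]([C:1](=[O:4])[N:6]3[CH2:3][C@H]4N(CCC4)C[C@@H:7]3C)cn2CC2CCCCC2)cc1`

The part that moves, to answer your question, is the bond C1-N6, and the whole molecule looks like this: `c1c(OC)c2[c:2]([c:5]([C:1](=[O:4])[N:6]3[CH2:3][C@H]4N(CCC4)C[C@@H:7]3C)cn2CC2CCCCC2)cc1`. The step is a rotation around the carbon-nitrogen bond in a tertiary amide. At the carbon end of that bond, C1 carries the oxygen O4 and is bonded to C5, a member of the five-membered ring of an indole. That indole bears a methoxy group on its six-membered ring and a cyclohexylmethyl group on its ring nitrogen. At the nitrogen end, N6 belongs to a six-membered ring fused to a five-membered ring, and the far side of that six-membered ring holds another nitrogen, shared by both rings. The carbon neighbours of N6 differ: C3 is a methylene group, while C7 carries a methyl group. A neural network potential named OrbMol v2 supplied both geometries and energies.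

Start and finish share this drawing, with every bond kept, and it leaves the angles open. Which neighbour of N6 faces O4, and does that change? How do those neighbours pass the oxygen? Does the moving bond stretch on the way up, and does N6 keep its shape? Does the indole stay still while all this happens? What does the turn cost, and do the ends differ in energy?

Take those questions in turn. The side of O4 is held by C3 at the outset and by C7 at the finish. The dihedral angle O4-C1-N6-C3 is about 0° at the outset, 70° at the top and about 150° at the finish. The torsion O4-C1-N6-C7 reads -62° at the top, against about -145° at the outset and about 0° at the finish. At the top both groups on N6 lean toward O4, one on each face of the carbonyl plane.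

Now follow the centre of the motion. C1-N6 is 1.38 Å at the outset, 1.44 Å at the top and 1.37 Å at the finish. The sum of the three bond angles at N6 is 352° at the outset, about 340° at the top and 355° at the finish.

Then look across the carbonyl carbon to the indole. The group joined through C5-C1 turns as well. At the top the departure from flat about C5-C1 comes to about 0°; it is about 45° at the outset and about 45° at the finish. C1-C5 passes from 1.48 Å through 1.46 Å at the top to 1.48 Å. OrbMol v2 was trained to match ωB97M-V in def2-TZVPD.

That leaves the cost of the turn. The scale is gas-phase electronic energy, from the starting minimum. The turn costs a barrier of 13.4 kcal/mol. The path began from one initial conformer. The end minus the start comes to 0.2 kcal/mol, and the two count as level. Only one of the two paths over the top was followed.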